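`C[C:2](/[C:7](O)=[C:1](\C)N)=[CH:6]/N`

Both members, as drawn, hold the same chain of four carbons, C1, C7, C2 and C6, with double bonds C7-C1 and C2-C6 at its two sides. C1 carries a methyl and an amino group, C7 a hydroxyl group, C6 an amino group and a hydrogen. The single point of difference is C2, which bears a methyl group in `C[C:2](/[C:7](O)=[C:1](\C)N)=[CH:6]/N` and a hydrogen in `C/[C:1](N)=[C:7](O)\[CH:2]=[CH:6]/N`. Between reactant and product C1-C6 forms, and a four-membered carbon ring results, as in `C[C:2]1=[C:7](O)[C@:1](C)(N)[C@@H:6]1N`. In the drawn structures C7-C1 drops to a single bond, C7-C2 rises to a double bond, and C2-C6 drops to a single bond. C2 is thus an inner atom of the chain. It takes no part in the new bond, but it is bonded directly to C6, one of the two atoms that join, and it belongs to two of the bonds whose order changes.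

What should a methyl group in that position do to the barrier? The forecaster reasoned that an alkyl group on C2 would stabilise the double bond developing between C7 and C2. It thought that this would bring the transition state down relative to the reactant. The forecaster argued further that the methyl group would twist the conjugated chain of the reactant out of its flat arrangement, and that this would raise the reactant and reduce the conjugation to be given up on closure. Both effects should point the same way, and the forecaster expected the methyl member to have the lower barrier. The forecaster judged that the gap should be slight, since the varied group would not sit on a bond-forming atom.

On the convention for the energies, what follows is electronic energy at B3LYP-D3/TZVP in the gas phase wherever nothing else is named, with each barrier counted from the reactant as the data set optimised it on its own. The energies are the RGD1 data set's own, at B3LYP-D3/TZVP; the set assigned each saddle point to its reaction with a trained classifier and reports no path followed from any of them at a DFT level; bond orders and charges are ours, at B3LYP-D3(BJ)/def2-SVP on the data set's geometries. As to which member comes first, the blind forecast that the methyl member would have the lower barrier holds: the barrier in electronic energy at B3LYP-D3/TZVP in the gas phase (above the reactant as the data set optimised it on its own) for the hydrogen member, 49.3 kcal/mol, is higher than that for the methyl member, 42.7 kcal/mol. The difference itself is a separate matter: the barrier in electronic energy at B3LYP-D3/TZVP in the gas phase (above the reactant as the data set optimised it on its own) of the methyl member lies 6.6 kcal/mol below that of the hydrogen member. The blind forecast of 1.5 kcal/mol for the gap by which the methyl member would lie below the other, both barriers taken in electronic energy at B3LYP-D3/TZVP in the gas phase (above the reactant as the data set optimised it on its own), came out 5.1 kcal/mol too small.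

The two saddle points can now be set side by side, each a ring of four reacting atoms. For the forming bond, the optimised structures show that C1-C6 at the transition state of the hydrogen member, 2.25 Å, and that bond at the transition state of the methyl member, 2.26 Å, are about the same. The bond orders are of Wiberg's kind, in the IAO basis, at B3LYP-D3(BJ)/def2-SVP on the data set's geometries. By the position that these bond orders assign, the transition state is central in both members. There remains the product side of each step, where the reaction energy in electronic energy at B3LYP-D3/TZVP in the gas phase (between the molecules of the two sides, each as the data set optimised it on its own) for the methyl member, 15.4 kcal/mol, is lower than that for the hydrogen member, 22.3 kcal/mol.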